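What is the barrier for the step `[C@@H]1([C@@H](CC(Nc2[c:7](cccc2)[O-:2])=CC1=O)C)C(=O)OC.Fc1ccc(cc1)[CH2:4][Br:9]>>c1cc[c:7](c(NC2C[C@@H](C)[C@@H](C(C=2)=O)C(=O)OC)c1)[O:2][CH2:4]c1ccc(F)cc1.[Br-:9]`, and how long are O2-C4 and C4-Br9 at its transition state?

The forecaster pictured O2 attacking C4 from the back side and bromide leaving C4 in the same act. The change drawn is a displacement of halide from an alkyl halide by an aryloxide. In the drawing, O2 carries the negative charge and sits on ring carbon C7, and C4 is the methylene carbon bearing Br9; O2-C4 forms and C4-Br9 breaks.

The forecaster reasoned that the charge of the oxygen would be spread into its ring. It reasoned that the neighbouring amino hydrogen would bind to O2 and that the group on nitrogen would make the oxygen a weaker nucleophile than a simple alkoxide. The forecaster thought that this contact would be partly lost as the oxygen reached toward C4, and that the barrier would gain from that loss. The benzylic position should stabilise the transition state through overlap of the ring pi system with the p-type orbital at carbon. Bromide should be an excellent leaving group.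

For the lengths, the forecaster reasoned that the step would release energy, since a strong carbon-oxygen bond would form and a very stable bromide ion would be released. The forecaster judged that benzylic transition states would be fairly loose, that the carbon-bromine bond would be stretched and that the carbon-oxygen bond would remain long.

Both energies and geometries were obtained with OrbMol v2, which is a neural network potential. Values are gas-phase electronic energy, counted from the complex of the two partners, save where noted. The calculation returns a barrier that comes to 12.3 kcal/mol. The blind forecast of 11.0 kcal/mol for the barrier was 1.3 kcal/mol too low. The path started from a single starting conformer.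

Two reference distances frame the lengths: a C4-Br9 distance of 1.98 Å at the reactant end of the path and an O2-C4 distance of 1.45 Å at the end of the path. GFN2-xTB gave the Wiberg bond orders and the charges. Across the reacting atoms the computed structure has an O2-C4 bond order of 0.28 at the saddle point, a C4-Br9 bond order of 0.49 and a C7-O2 bond order of 1.30. The angle at C4 comes to O2-C4-Br9 at 166° in the transition structure. On the two partners, the substrate has given up charge at the saddle point, and the fluorobenzyl bromide has taken up charge at the saddle point.

Now the two changing bonds at the transition state. For the forming bond, the optimised geometry shows an O2-C4 length of 2.07 Å in the transition state. The forecast of 2.07 Å for O2-C4 was right to the printed digit. The bond to bromine shows C4-Br9 at 2.45 Å at the saddle. The forecast of 2.33 Å for C4-Br9 lay 0.12 Å too short. The potential imitates ωB97M-V with def2-TZVPD.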